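`Br[C:7]#[N+:9][O-:4].C[C:8](c1ncco1)=[O:1]`

The bonds at stake are C7-O1 and O4-C8, both absent from the two partners of `Br[C:7]#[N+:9][O-:4].C[C:8](c1ncco1)=[O:1]>>C[C@@:8]1(c2ncco2)[O:4][N:9]=[C:7](Br)[O:1]1` and both present in its product. That reaction is the bromo member of a group of six, and it serves as the model for the rest. C7-O1 forms between the carbon of `Br[C:7]#[N+:9][O-:4]` and the carbonyl oxygen of `C[C:8](c1ncco1)=[O:1]`. O4-C8 forms between the oxygen on the nitrogen of that same small molecule and the carbonyl carbon. Nothing is drawn as breaking outright. O1-C8 drops to a single bond, and C7-N9, drawn triple in the reactant, stands double in the product. At the transition state the reacting atoms form a ring of five atoms: C7, N9, O4, C8 and O1. The product, `C[C@@:8]1(c2ncco2)[O:4][N:9]=[C:7](Br)[O:1]1`, keeps them as a ring in which O1 and O4 are both bonded to C8, and N9 lies between O4 and C7. All six members share these new bonds and this ring size.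

The ketone is the same throughout. Its C8 carries a methyl group and a five-membered ring holding nitrogen and oxygen. What varies is the group on C7 and nothing else. That group is bonded directly to a reacting atom, one of the five in the ring, and it stands beside N9 in the reactant and beside both N9 and O1 in the product. The six members fall into three groups as drawn. Two put a halogen on C7: the bromo member and the chloro member, `[O-:4][N+:9]#[C:7]Cl`. Three put a carbon on C7: the vinyl member, `C=CC#[N+][O-]`, the methyl member, `CC#[N+][O-]`, and the trifluoromethyl member, `[O-][N+]#CC(F)(F)F`. The hydrogen member, `C#[N+][O-]`, stands by itself.

Three questions are open. How high is the barrier for each member? How far have the two new bonds come at the transition state, and how long are they there? And which of these quantities, or the reaction energy, changes from member to member along with the barrier?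

Begin with the height of the climb. Energies are given in electronic energy at ωB97M-V/def2-TZVP//B3LYP-D3(BJ)/def2-SVP in the gas phase, unless something else is named, and a barrier is counted from the separated molecules. In rising order of the barrier in electronic energy above the separated molecules at ωB97M-V/def2-TZVP//B3LYP-D3(BJ)/def2-SVP in the gas phase: the chloro member, 9.8 kcal/mol; the methyl member, 11.1 kcal/mol, and the vinyl member, 11.2 kcal/mol, and the bromo member, 11.7 kcal/mol, about the same; the trifluoromethyl member, 14.6 kcal/mol; the hydrogen member, 15.8 kcal/mol. The calculation gives a range of 6.0 kcal/mol between the lowest and the highest value of the barrier in electronic energy above the separated molecules at ωB97M-V/def2-TZVP//B3LYP-D3(BJ)/def2-SVP in the gas phase in the series.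

The drawn structures say nothing about the progress of the two contacts at the saddle point, and for that a computed measure is needed. By bond order is meant the Wiberg bond order in the IAO basis, at B3LYP-D3(BJ)/def2-SVP. On that scale, how far has each new bond travelled? The transition state is early in all six members. Two members can stand as instances, beginning with the one that has a methyl group on C7. In the calculation, C7-O1 has covered 32% of the way to its product bond order at the transition state of the methyl member, and O4-C8 has covered 28% of the way to its product bond order. Read as a pair, at the transition state of the methyl member, C7-O1 and O4-C8 are about equally far along. With three fluorines on the carbon attached to C7, C7-O1 has covered 35% of the way to its product bond order at the transition state of the trifluoromethyl member, and O4-C8 has covered 21% of the way to its product bond order.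

Distances offer a second view of the same two contacts. Three of the optimised structures have lengths of 1.92 Å for C7-O1 and 2.23 Å for O4-C8 at the transition state of the bromo member, lengths of 1.92 Å for C7-O1 and 2.20 Å for O4-C8 at the transition state of the vinyl member and lengths of 1.94 Å for C7-O1 and 2.26 Å for O4-C8 at the transition state of the chloro member. The remaining three have lengths of 1.89 Å for C7-O1 and 2.27 Å for O4-C8 at the transition state of the hydrogen member, lengths of 1.92 Å for C7-O1 and 2.18 Å for O4-C8 at the transition state of the methyl member and lengths of 1.86 Å for C7-O1 and 2.40 Å for O4-C8 at the transition state of the trifluoromethyl member.

Does the O4-C8 distance go along with the barrier?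

Among the six members, in seven of the ten pairs that differ in both, the lower barrier in electronic energy above the separated molecules at ωB97M-V/def2-TZVP//B3LYP-D3(BJ)/def2-SVP in the gas phase goes with the shorter O4-C8 distance at the transition state, in the other three with the longer: the two do not go one way together; in two further pairs the barrier differs though that distance does not.

Now the two ends of the path, the separate molecules of one side and the relaxed product of the other. In rising order of the reaction energy in electronic energy between the separate, relaxed molecules of the two sides at ωB97M-V/def2-TZVP//B3LYP-D3(BJ)/def2-SVP in the gas phase: the chloro member, -44.8 kcal/mol; the bromo member, -41.5 kcal/mol; the trifluoromethyl member, -39.5 kcal/mol; the vinyl member, -38.4 kcal/mol, and the methyl member, -38.2 kcal/mol, about the same; the hydrogen member, -35.8 kcal/mol.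

Does the reaction energy go along with the barrier here?

Among the six members, in ten of the twelve pairs that differ in both, the lower barrier in electronic energy above the separated molecules at ωB97M-V/def2-TZVP//B3LYP-D3(BJ)/def2-SVP in the gas phase goes with the lower reaction energy between the separate, relaxed molecules of the two sides, in the other two with the higher.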